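Two additions to one dipole are compared, and the structures as drawn already say where the contrast lies. The dipole is `CC/[CH:8]=[N+:9](\C)[CH2-:7]`: C7 is a methylene end, N9 carries a methyl group, and C8 carries an ethyl group. The trifluoromethoxy member takes the alkene `C/[CH:5]=[CH:2]\OC(F)(F)F`, and the cyanomethyl member takes the alkene `C/[CH:5]=[CH:2]\CC#N`. C5 carries a methyl group in both alkenes, and C2 carries the group that varies. In the trifluoromethoxy member an oxygen is bonded directly to C2, while in the cyanomethyl member a saturated carbon stands between C2 and the cyano group. The two reactions as drawn are `CC/[CH:8]=[N+:9](\C)[CH2-:7].C/[CH:5]=[CH:2]\OC(F)(F)F>>CC[C@@H:8]1[N:9](C)[CH2:7][C@H:2](OC(F)(F)F)[C@@H:5]1C` and `CC/[CH:8]=[N+:9](\C)[CH2-:7].C/[CH:5]=[CH:2]\CC#N>>CC[C@H:8]1[N:9](C)[CH2:7][C@@H:2](CC#N)[C@H:5]1C`. Two bonds form, C8-C5 and C7-C2, and a five-membered ring closes. C2 is one end of the new bond C7-C2, and the varied group sits on that atom.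

The forecaster reasoned that an ylide of this kind would be strongly electron-rich. The forecaster argued that the alkene's ability to accept electron density would decide the height of the barrier. The forecaster reasoned that the cyano group could not conjugate across the saturated carbon but would pull inductively through it. That alkene should accept electrons slightly more willingly. The forecaster reasoned that the oxygen lone pair on C2 would push into the double bond and work against the attack of the ylide. It reasoned that the trifluoromethyl group would blunt this donation without creating a true acceptor. It also expected the fluorine-bearing unit to sit close to the forming bond. The forecaster expected the cyanomethyl member to have the lower barrier and guessed a size for the gap.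

The level is ωB97M-V/def2-TZVP//B3LYP-D3(BJ)/def2-SVP in the gas phase, the energies are given in electronic energy and a barrier is counted from the separated molecules, unless something else is named. The blind forecast that the cyanomethyl member would have the lower barrier holds: the barrier in electronic energy above the separated molecules at ωB97M-V/def2-TZVP//B3LYP-D3(BJ)/def2-SVP in the gas phase for the trifluoromethoxy member, -2.2 kcal/mol, is higher than that for the cyanomethyl member, -4.6 kcal/mol. As to the size of the gap, the blind forecast of 2.0 kcal/mol for the gap by which the cyanomethyl member would lie below the other, both barriers taken in electronic energy above the separated molecules at ωB97M-V/def2-TZVP//B3LYP-D3(BJ)/def2-SVP in the gas phase, came out 0.4 kcal/mol too small, which counts as a hit. For the change of group itself, the barrier in electronic energy above the separated molecules at ωB97M-V/def2-TZVP//B3LYP-D3(BJ)/def2-SVP in the gas phase of the cyanomethyl member lies 2.4 kcal/mol below that of the trifluoromethoxy member.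

The varied group stands on C2. The next bond to ask about is C7-C2. C7-C2 at the transition state of the cyanomethyl member, 2.54 Å, is longer than that bond at the transition state of the trifluoromethoxy member, 2.48 Å. The other new bond is C8-C5, which joins C5 and its methyl group to C8 and its ethyl group. C8-C5 at the transition state of the trifluoromethoxy member, 2.57 Å, is longer than that bond at the transition state of the cyanomethyl member, 2.49 Å.

Inside one transition state the two new bonds can also be set against each other. For progress along a bond, the bond orders are of Wiberg's kind, in the IAO basis, at B3LYP-D3(BJ)/def2-SVP. C8-C5 at the transition state of the trifluoromethoxy member, 2.57 Å, is longer than C7-C2, 2.48 Å, and at the transition state of the trifluoromethoxy member, C7-C2 and C8-C5 are about equally far along. C7-C2 at the transition state of the cyanomethyl member, 2.54 Å, is longer than C8-C5, 2.49 Å, and C8-C5 and C7-C2 are about equally far along at the transition state of the cyanomethyl member. Across the pair, the two members are about the same in the share of its change in bond order that C8-C5 has made and the share of its change in bond order that C7-C2 has made, all at the transition state. The transition state is early in both members. Where the step ends, the reaction energy in electronic energy between the separate, relaxed molecules of the two sides at ωB97M-V/def2-TZVP//B3LYP-D3(BJ)/def2-SVP in the gas phase for the trifluoromethoxy member, -77.7 kcal/mol, and that for the cyanomethyl member, -78.5 kcal/mol, are about the same.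

And the C8-C5 distance at the transition state, does it go with the barrier?

In this pair the lower barrier in electronic energy above the separated molecules at ωB97M-V/def2-TZVP//B3LYP-D3(BJ)/def2-SVP in the gas phase goes with the shorter C8-C5 distance at the transition state.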